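`C[C:1](=[O:7])[CH2:3][B:5](c1ccoc1)c1ccoc1>>C[C:1]([O:7][B:5](c1ccoc1)c1ccoc1)=[CH2:3]`

`CC[B:5](CC)[CH2:3][C:1](C)=[O:7]>>CC[B:5](CC)[O:7][C:1](C)=[CH2:3]`

The two reactions drawn here belong to one class: read from left to right, each is a 1,3-shift of boron from carbon to oxygen in an alpha-boryl ketone.

Both reactions share one core: a methyl ketone with a methylene carbon, C3, on the other side of the carbonyl carbon, C1, and a boron atom, B5, bonded to C3. O7 is the carbonyl oxygen, and the methyl group on C1 stays as it is. In both reactions, B5-O7 forms and B5-C3 breaks. C3-C1 rises to a double bond, and C1-O7 drops to a single bond. Boron has three neighbours at each end of the reaction as drawn.

The one thing changed is the group on B5, which appears twice on that atom. The 3-furyl member carries two 3-furyl groups, each a five-membered ring of four carbons and one oxygen, joined to boron through a ring carbon that has no bond to the ring oxygen. The ethyl member carries two ethyl groups, each an open chain of two carbons, joined to boron through its methylene carbon. In either member these groups sit directly on B5, the atom that gains one bond and loses another, and they stay bonded to it throughout.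

Each product is a boron enolate. C3 ends as a terminal methylene, C1 holds the methyl group and O7, and O7 is bonded to B5, which keeps its two 3-furyl groups in the 3-furyl member and its two ethyl groups in the ethyl member.

One set of geometries, from the gas phase, serves both media; the kind of energy and the level stay the same throughout: electronic energy, at B3LYP-D3(BJ)/def2-SVP; a gap is called only where it is larger than 1.0 kcal/mol; either member's barrier starts from the reactant at its lowest located minimum.

The barriers in the gas phase are 16.9 kcal/mol for the 3-furyl member and 10.0 kcal/mol for the ethyl member: the ethyl member has the lower barrier, by 6.9 kcal/mol.

In a conductor-like polarizable continuum model of toluene, the 3-furyl member has a barrier of 16.4 kcal/mol and the ethyl member one of 10.5 kcal/mol: the ethyl member has the lower barrier, by 5.9 kcal/mol.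

Set against the gas phase, the conductor-like model of toluene moves the 3-furyl member's barrier by -0.5 kcal/mol and the ethyl member's by +0.5 kcal/mol: the gap (the ethyl member's barrier less the 3-furyl member's) goes from -6.9 kcal/mol to -5.9 kcal/mol and so moves by 1.0 kcal/mol.

Over 30 counted pairs, made of 35 reactions of this class, by size, the median move is 0.5 kcal/mol for a barrier and 0.3 kcal/mol for a gap, and eight gaps of ten move by 0.8 kcal/mol or less; of the 23 pairs whose gap is called in the gas phase, the order in the conductor-like model of toluene is the same in 22, the reverse in none and too close to call in 1; this pair is among those counted.

Turning to a further pair of the class, the gap in the gas phase stands for the gap in the conductor-like model of toluene, give or take 0.8 kcal/mol in eight cases of ten; a single barrier moves further, though by less than twice as much: 0.5 kcal/mol in the median against 0.3 kcal/mol; the 0.8 kcal/mol comes from the spread of the gaps' moves and says nothing of the error of the continuum model.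

Here the gap moves by 1.0 kcal/mol, which is beyond the allowance of 0.8 kcal/mol; the ethyl member has the lower barrier in the gas phase and in the conductor-like model of toluene alike: the order holds.

How often such an estimate holds was counted on some computed cases of the class; for further cases it may hold less often.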